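What does this step do to its two molecules, atom by atom?

Start from the drawing: `Cl[C:9]#[N+:2][N-:5]c1ccccc1.CO[CH:3]=[CH2:1]>>CO[C@@H:3]1[N:5](c2ccccc2)[N:2]=[C:9](Cl)[CH2:1]1`. As drawn, from left to right, this step is a 1,3-dipolar cycloaddition of a nitrile imine to an alkene.

Look at what is attached to the reacting atoms. In the nitrile imine, C9 carries a chlorine and is triple-bonded to N2, which bears the formal plus charge. N2 is joined to N5, which bears the formal minus charge and carries a phenyl ring. The alkene is methyl vinyl ether: C3 carries a methoxy group and one hydrogen, and it is double-bonded to C1, a methylene end.

The product is one neutral molecule with a five-membered ring made of C3, N5, N2, C9 and C1. Two bonds are new there: C9-C1 forms between the chlorine-bearing carbon and the methylene end, and N5-C3 forms between the phenyl-bearing nitrogen and the methoxy-bearing carbon. No atom leaves either molecule, and no bond breaks outright. The C9-N2 triple bond drops to a double bond, and C1-C3 drops to a single bond. The formal charges on N2 and N5 are gone. C3 now has four different neighbours, the methoxy oxygen, a hydrogen, N5 and C1, and it is drawn with one defined configuration.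

The energies are electronic, in the gas phase; the geometries come from B3LYP-D3(BJ)/def2-SVP and stay the same at both levels; a reaction energy is the difference between the separate, relaxed molecules of the two sides. The reaction energy of this step is -71.5 kcal/mol at B3LYP-D3(BJ)/def2-SVP, -77.5 kcal/mol at ωB97M-V/def2-TZVP: a shift of -6.0 kcal/mol. For this class (323 counted steps), shifts run from -6.4 kcal/mol to -2.9 kcal/mol in eight cases of ten, with a median of -5.1 kcal/mol; this step, one of those counted, lies inside that span. Given a further step of the class, the estimate of the reaction energy at ωB97M-V/def2-TZVP is the value at B3LYP-D3(BJ)/def2-SVP less 5.1 kcal/mol, usually to within 2.2 kcal/mol, as far as that span reaches from the median; it is the shift's spread that the margin measures: how near either level comes to the true value is another matter. For this step the rule yields -71.5 kcal/mol less 5.1 kcal/mol, that is -76.6 kcal/mol; the calculation at ωB97M-V/def2-TZVP has -77.5 kcal/mol; the two values lie 0.9 kcal/mol apart, inside the margin.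

How often such an estimate holds was counted on some computed cases of the class; for further cases it may hold less often.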